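`C[N+:9]([B-:6](F)(F)[CH2:4][CH:8]=[CH2:7])=[CH2:1]`

Let us put the two bonds on the board: C7-C1 has to form and C4-B6 has to break. We write the reaction as drawn and read it from left to right: `C[N+:9]([B-:6](F)(F)[CH2:4][CH:8]=[CH2:7])=[CH2:1]>>C[N:9]([B:6](F)F)[CH2:1][CH2:7][CH:8]=[CH2:4]`. As drawn, from left to right, this step is a transfer of the allyl group from boron to the imine carbon within the adduct of an allylborane with an imine, over a ring of six, giving an aminoborane.

Now we go through the left side atom by atom. N9 carries a methyl group, a double bond to the methylene carbon C1 and a single bond to B6, and it bears the positive formal charge. B6 bears the negative formal charge, and besides N9 it holds two fluorines and the methylene carbon C4. From C4 the chain runs on to C8, and C8 is double-bonded to the terminal carbon C7. The six atoms C1, N9, B6, C4, C8 and C7 make up the ring in which the bonds form and break.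

On the right side the formal charges are gone. N9 holds the methyl group, B6 and C1, B6 keeps its two fluorines, and C1 is now joined to C7. As drawn, N9-C1 drops to a single bond, C7-C8 drops to a single bond, and C8-C4 rises to a double bond.

To follow the path we need two conventions. Unless the sentence names something else, read every energy as electronic energy at B3LYP-D3(BJ)/def2-SVP in the gas phase and every barrier as measured from the minimum at the reactant end of the path. By bond order is meant the Wiberg bond order in the IAO basis.

We keep our eyes on C7-C1 and C4-B6 as we go. At 25% of the stretch of the path in which the bonds change, the electronic energy at B3LYP-D3(BJ)/def2-SVP in the gas phase is 6.7 kcal/mol above the minimum at the reactant end of the path, with C7-C1 at 2.45 Å (bond order 0.16), C4-B6 at 1.72 Å (0.75).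

Where does the transition state lie? The transition state is reached at 45% of the stretch of the path in which the bonds change. How far have C7-C1 and C4-B6 come at that point? Early or late is judged here by the bond orders: on average the two forming and breaking bonds have come 40% of their way at the transition state (early under 40%, late over 60%), which makes it central; the place on the way, in per cent of the stretch, is a second measure. The calculation has the six ring atoms in a boat at this saddle point.

How high is the saddle point? The climb comes out as a 10.2 kcal/mol barrier at B3LYP-D3(BJ)/def2-SVP in the gas phase, in electronic energy, above the minimum at the reactant end of the path. Beside it stands a 14.3 kcal/mol barrier at ωB97M-V/def2-TZVP//B3LYP-D3(BJ)/def2-SVP in the gas phase, in electronic energy, above the minimum at the reactant end of the path.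

Do C7-C1 and C4-B6 change together or one after the other? Along the path C7-C1 and C4-B6 change together.

We turn again to C7-C1 and C4-B6 along the path. At 49% of the stretch of the path in which the bonds change, the electronic energy at B3LYP-D3(BJ)/def2-SVP in the gas phase is 9.9 kcal/mol above the minimum at the reactant end of the path, with C7-C1 at 2.09 Å (bond order 0.49), C4-B6 at 1.93 Å (0.49). The path goes on beyond the point at 49% of that stretch: the energy there is still 34.6 kcal/mol above the minimum at the product end of the path. Over the step as a whole, the calculation gives a reaction energy of -24.7 kcal/mol at B3LYP-D3(BJ)/def2-SVP in the gas phase, in electronic energy, between the minima at the two ends of the path.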